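`CCC[CH2:9][CH2:6][Se@:2](C)=[O:3]>>CCC[CH:9]=[CH2:6].C[Se:2][OH:3]`

`CC(=O)N[CH2:9][CH2:6][Se@@:2](C)=[O:3]>>CC(=O)N[CH:9]=[CH2:6].C[Se:2][OH:3]`

Read from left to right, both reactions drawn here are of one class: each is a selenoxide syn elimination.

The single change between the two structures is the group on C9: a propyl chain in the propyl member and, in the acetamido member, an acetamido group attached through its nitrogen. Each reactant is a methyl selenoxide: Se2 bears a methyl group and the oxygen O3, and is bound to the methylene carbon C6, which is joined to C9. In both reactions H9-O3 forms, H9-C9 breaks and C6-Se2 breaks, while C9-C6 rises to a double bond and Se2-O3 drops to a single bond. The varied group thus stands directly on a reacting atom, one that gives up H9 and becomes an end of the new double bond. One product is a terminal alkene that carries the varied group on C9. The other, common to both members, is methylselenenic acid, in which Se2 holds the methyl group and O3, and O3 holds the former H9.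

The two barriers have the same kind of zero: the reactant at its lowest located minimum; every barrier below is computed at B3LYP-D3(BJ)/def2-SVP in the gas phase; each structure is optimised at B3LYP-D3(BJ)/def2-SVP, and the harmonic frequencies are computed on it at the same level; a gap is called only where it is larger than 1.0 kcal/mol; a free energy here means 298.15 K and an ideal gas at 1 atm for every molecule.

In electronic energy, the propyl member has a barrier of 19.6 kcal/mol and the acetamido member one of 22.0 kcal/mol: the propyl member has the lower barrier, by 2.4 kcal/mol.

The propyl member comes to a barrier of 14.9 kcal/mol in free energy, the acetamido member to one of 18.0 kcal/mol: the two lie 3.1 kcal/mol apart, and the propyl member has the lower barrier.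

The barriers move by -4.7 kcal/mol for the propyl member and by -4.0 kcal/mol for the acetamido member between electronic energy and free energy; the gap between the two, counted as the acetamido member's barrier less the propyl member's, changes from +2.4 kcal/mol to +3.1 kcal/mol, by 0.7 kcal/mol.

Over 76 counted pairs, made of 74 reactions of this class, 3.9 kcal/mol is the median size of a barrier's move and 0.4 kcal/mol that of a gap's; eight of ten gaps move by 0.9 kcal/mol or less; the order that is called in electronic energy, in 50 pairs, stands in free energy in 40, is turned round in 1 and is too close to call in 9; the class's count takes in this pair too.

Turning to a further pair of the class, what the gap is in electronic energy serves as the estimate in free energy, and eight of ten stay within 0.9 kcal/mol of that; the barriers themselves move at least twice as far: 3.9 kcal/mol in the median against 0.4 kcal/mol; these numbers are on the change of the kind of energy alone, not on how true the harmonic treatment is.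

Worked on this pair: a move of 0.7 kcal/mol, within the allowance of 0.9 kcal/mol; the order of the two holds, with the propyl member the lower in electronic energy as in free energy.

How often such an estimate holds was counted on some computed cases of the class; for further cases it may hold less often.

Outside that comparison, on the same geometries, the more reliable ωB97M-V/def2-TZVP gives electronic barriers of 25.8 kcal/mol for the propyl member and 30.0 kcal/mol for the acetamido member.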